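How high is the barrier for this step, and how long is the forming bond at the saddle point: `c12c(C(/C(O2)=C/c2c3c(N4CCC(CC4)N)ccnc3n(C)c2)=O)[c:3]([cH:7][cH:4]c1)O.F[C:8](F)F>>Cn1c2c(c(c1)/C=C1/C(C3C(=C[CH:4][C@@H:7]([C:3]=3O)[C:8](F)(F)F)O1)=O)c(ccn2)N1CCC(N)CC1`?

The forecaster thought of the trifluoromethyl radical as strongly electrophilic and expected it to seek out electron density on the ring. As drawn, the step is an addition of a small carbon radical to a carbon of a six-membered aromatic ring.

Read the drawing with me. C7 carries a hydrogen and is bonded to C4 and C3, and C3 bears the hydroxyl group. C7-C8 forms, and in the product C7 bears the trifluoromethyl group. C4-C7 and C7-C3 each drop to a single bond there.

The forecaster reasoned that the hydroxyl oxygen should push density toward C7. It thought the ketone on the fused ring should withdraw some density. It judged that the large conjugated system with its amino group should keep the substrate fairly electron-rich overall. The forecaster expected charge transfer from that system into the radical to help further. The forecaster pictured a pyramidal radical that should need little reorganisation. It assumed that the free energy barrier should come mainly from the entropy lost when two species become one at standard pressure, with the zero-point change added on top. The forecaster concluded that a strongly exothermic step should have a reactant-like transition state. It expected C7-C8 to be long at that transition state.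

Now let us open the calculation. For the energies, the zero is the separate molecules, with gas-phase free energy (298 K, 1 atm, low modes after Grimme). Energies and geometries were obtained with a neural network potential, OrbMol v2.

For the step in your question, the calculation arrives at a barrier that comes to 16.0 kcal/mol. The blind guess of 10.0 kcal/mol for the barrier was 6.0 kcal/mol too low. The overall balance of the step shows a reaction energy that comes to -8.3 kcal/mol between the separated, relaxed molecules of the two sides. The path started from a single initial conformer.

Now the geometry, one pair of numbers at a time. Take the two ring bonds at C7, which show C4-C7 at 1.39 Å at the reactant end and C7-C3 at 1.39 Å at the start of the path. Next come C4-C7 at 1.42 Å at the saddle point and C7-C3 at 1.42 Å in the transition state. The third pair is C4-C7 at 1.51 Å at the path's product end and C7-C3 at 1.50 Å at the end of the path.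

Your own question was about the new bond. It comes with C7-C8 at 1.54 Å at the path's product end and with a C7-C8 distance of 2.19 Å at the saddle point. The forecast of 2.35 Å for C7-C8 lay 0.16 Å too long. The potential approximates ωB97M-V with def2-TZVPD. One shift fitted to DFT on like steps raised the energy of the separated reactants by four tenths of a kcal/mol.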